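`F/[CH:2]=[CH:7]/[CH:4]=[CH2:6].C1CC1[CH:5]=[O:3]>>F[C@@H:2]1[CH:7]=[CH:4][CH2:6][C@H:5](C2CC2)[O:3]1`

`[CH2:6]=[CH:4][CH:7]=[CH2:2].C1CC1[CH:5]=[O:3]>>C1CC1[C@@H:5]1[CH2:6][CH:4]=[CH:7][CH2:2][O:3]1`

One class holds both reactions shown: taken from left to right as drawn, either one is a hetero-Diels-Alder reaction of a diene with a heterodienophile.

In the fluoro member and the hydrogen member alike, the left-hand side holds the same aldehyde, in which C5 bears a cyclopropyl group and is double-bonded to O3, and beside it a diene, the chain C2, C7, C4, C6. The right-hand side of each holds one molecule, a ring of six atoms running through O3, C2, C7, C4, C6 and C5. This ring has two bonds that the left-hand side lacks: C6-C5 and C2-O3, each a new bond. C5-O3, C7-C2 and C6-C4 each drops to a single bond, and C4-C7 rises to a double bond. One group is changed: the fluoro member has a fluorine atom on C2 where the hydrogen member has a hydrogen atom. The group therefore sits on an atom whose bonds change. On the left-hand side, C2 is the diene carbon double-bonded to C7; on the right-hand side, C2 is the ring carbon bonded to O3 and C7. In the hydrogen member, C2 is a methylene end of the diene and a methylene group of the ring.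

A reaction energy is, for both members, the difference between the separate, relaxed molecules of the two sides, left-hand side subtracted from right-hand side; the structures of reactants and products were optimised once, in the gas phase, and both media use them; a difference of 1.0 kcal/mol or less is too close to call; above that, the lower reaction energy is the more negative or less positive one; the level B3LYP-D3(BJ)/def2-SVP and electronic energy are common to the four reaction energies.

The fluoro member's reaction energy in the gas phase amounts to -30.2 kcal/mol, the hydrogen member's to -22.6 kcal/mol; the difference comes to 7.6 kcal/mol, and the lower value belongs to the fluoro member.

The reaction energies in a conductor-like polarizable continuum model of toluene are -29.3 kcal/mol (the fluoro member) and -21.5 kcal/mol (the hydrogen member), so that the fluoro member lies 7.8 kcal/mol lower.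

Run the hydrogen member's reaction forwards and the fluoro member's backwards, on paper: the energy of that exchange is the hydrogen member's reaction energy less the fluoro member's.

On going from the gas phase to the conductor-like model of toluene the reaction energy of the fluoro member shifts by +0.9 kcal/mol, the one of the hydrogen member by +1.1 kcal/mol; the difference between the two changes by 0.2 kcal/mol, from +7.6 kcal/mol to +7.8 kcal/mol.

For this class the count runs over 479 pairs, which draw on 470 reactions: the median shift of a reaction energy is 1.1 kcal/mol in size, the median change of a difference 0.3 kcal/mol; eight in ten differences change by 0.7 kcal/mol or less; 337 pairs can be ranked in the gas phase, and in the conductor-like model of toluene the ranking is unchanged in 324, reversed in none and lost, as too close, in 13; that count includes this pair.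

For a pair of the class that was not counted, the difference in the gas phase is kept as the estimate in the conductor-like model of toluene, with 0.7 kcal/mol either way covering eight cases out of ten; the ranking is kept in 324 of 337 ranked pairs; one reaction energy alone shifts by 1.1 kcal/mol in the median, at least double the 0.3 kcal/mol of a difference; the 0.7 kcal/mol reflects how the differences scatter, not how accurate the continuum model is.

Held against that rule, this pair's difference changes by 0.2 kcal/mol, within the rule's 0.7 kcal/mol; the fluoro member stays the lower member, in the gas phase and in the conductor-like model of toluene.

How often such an estimate holds was counted on some computed cases of the class; for further cases it may hold less often.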